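In `O=[S:4]1(=O)[CH2:8][CH:3]=[CH:1][C@@H:2]1Br>>O=[S:4]=O.Br/[CH:2]=[CH:1]/[CH:3]=[CH2:8]`, the bonds that have to break are C8-S4 and C2-S4, and no bond joins two atoms that were apart in the reactant.

As drawn, from left to right, this step is a cheletropic loss of sulfur dioxide from a 3-sulfolene to a diene.

What is the reactant? The reactant `O=[S:4]1(=O)[CH2:8][CH:3]=[CH:1][C@@H:2]1Br` is a five-membered ring of S4, C8, C3, C1 and C2, with two oxygens on S4 and a double bond between C3 and C1.

What sits at the two carbons bonded to sulfur? C8 is a methylene carbon with two hydrogens. C2 bears one hydrogen and the bromine, and is a stereocentre as drawn.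

Where does S4 end up? It stands in `O=S=O`, bonded to its two oxygens alone.

What becomes of the four carbons? They form the open-chain diene `[CH2:8]=[CH:3]/[CH:1]=[CH:2]/Br`, in the sequence C2, C1, C3, C8. C1-C2 rises to a double bond, C8-C3 rises to a double bond, and C3-C1 drops to a single bond. The bromine stands on C2, trans to C3 across C1-C2 as drawn, and C8 is a terminal methylene.

Electronic energies in the gas phase are used throughout; each reaction energy is taken between the separate, relaxed molecules of the two sides; one set of geometries, optimised at B3LYP-D3(BJ)/def2-SVP, serves both levels. At B3LYP/def2-SVP this step's reaction energy is -4.9 kcal/mol; at B3LYP-D3(BJ)/def2-SVP it is 3.5 kcal/mol: a shift of +8.4 kcal/mol; so the reaction energy changes sign with the level. For this class (493 counted steps), the shift has its median at +7.6 kcal/mol; +6.3 kcal/mol to +10.1 kcal/mol holds eight of ten; this step is among those counted and lies inside that span. On a further step of the class, add 7.6 kcal/mol to the value at B3LYP/def2-SVP, and the result estimates its reaction energy at B3LYP-D3(BJ)/def2-SVP; the margin is 2.5 kcal/mol (how far the span above reaches from its median); the margin tells how well the one level can stand in for the other in this class, not how accurate either is. On this step: -4.9 kcal/mol plus 7.6 kcal/mol gives 2.7 kcal/mol, where B3LYP-D3(BJ)/def2-SVP gives 3.5 kcal/mol, a gap of 0.8 kcal/mol, inside the margin. This step's reaction energy is better taken from ωB97M-V/def2-TZVP, which on the same geometries gives +13.0 kcal/mol.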